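`COC(=O)C[C:1]1=[C:9](c2ccccc2)[O:5][C:6](=[O:7])[C:10]1=[O:8]`

Student: When this ring gives off carbon monoxide, which bonds go, in what order, and how high is the barrier?

Tutor: Let us take it slowly and start with the drawing. The reactant has a five-membered ring. Its atoms, in sequence, are C1, C9, O5, C6 and C10, and C10 is bonded back to C1. C1 carries a side chain, a methylene group leading to a methyl ester. C9 carries a phenyl group and is joined to C1 by a double bond. O5 is the ring oxygen, and it links C9 to C6. C6 bears O7 as a carbonyl oxygen, and C10 next to it bears O8 in the same way, so the ring holds two neighbouring carbonyl groups.

The reaction as drawn is `COC(=O)C[C:1]1=[C:9](c2ccccc2)[O:5][C:6](=[O:7])[C:10]1=[O:8]>>COC(=O)C[C:1]([C:9](c1ccccc1)=[O:5])=[C:10]=[O:8].[C-:6]#[O+:7]`. As drawn, from left to right, this step is a loss of carbon monoxide from a furan-2,3-dione to an alpha-oxoketene.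

Now compare the two sides atom by atom. C6 and O7 leave as carbon monoxide, with C6-O7 rising to a triple bond. Two bonds must break for that: O5-C6 and C6-C10. The remaining ring atoms stay joined as an open chain. On the product side, C1-C9 drops to a single bond. O5-C9 rises to a double bond. C9 is then a ketone carbon that holds the phenyl group. C10-C1 rises to a double bond, and C10 keeps O8, which gives the ketene end of the chain.

The drawing leaves the path itself open, and for that we turn to the calculation. What follows is electronic energy at B3LYP-D3(BJ)/def2-SVP in the gas phase wherever nothing else is named, with each barrier counted from the minimum at the reactant end of the path. By bond order is meant the Wiberg bond order in the IAO basis, by charge the IAO charge.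

Do the two breaking bonds, O5-C6 and C6-C10, part together or one after the other? Along the path C6-C10 lags behind O5-C6. In numbers, O5-C6 reaches half of its change at 26% of the stretch of the path in which the bonds change, and C6-C10 reaches half of its change at 43% of that stretch. The path has a single stage.

Now follow O5-C6 and C6-C10 along the path: at 50% of the stretch of the path in which the bonds change the electronic energy at B3LYP-D3(BJ)/def2-SVP in the gas phase is 35.4 kcal/mol above the minimum at the reactant end of the path, with O5-C6 at 2.11 Å (bond order 0.23), C6-C10 at 2.11 Å (0.34).

Where does the transition state lie? The transition state lies at 54% of the stretch of the path in which the bonds change, and judged by how far the bond changes have come, the transition state is late.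

How high does the path go? The calculation gives a barrier of 35.4 kcal/mol in electronic energy above the minimum at the reactant end of the path at B3LYP-D3(BJ)/def2-SVP in the gas phase. Beside it stands a barrier of 32.8 kcal/mol in electronic energy above the minimum at the reactant end of the path at ωB97M-V/def2-TZVP//B3LYP-D3(BJ)/def2-SVP in the gas phase.

Then look again at O5-C6 and C6-C10: at 76% of the stretch of the path in which the bonds change the electronic energy at B3LYP-D3(BJ)/def2-SVP in the gas phase is 33.9 kcal/mol above the minimum at the reactant end of the path, with O5-C6 at 2.33 Å (bond order 0.11), C6-C10 at 2.45 Å (0.12). At 76% of that stretch the path is not yet at its end: the energy there lies 8.3 kcal/mol above the minimum at the product end of the path. The step has a 25.6 kcal/mol reaction energy in electronic energy between the minima at the two ends of the path at B3LYP-D3(BJ)/def2-SVP in the gas phase. With the geometries unchanged, a better level, ωB97M-V/def2-TZVP, gives this step a reaction energy of +17.3 kcal/mol.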